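The forecaster could see the two structures, the bonds that change, the level and the medium, and it could see no number of the calculation. The step as drawn is `[cH:7]1[cH:8][n:9][n:1][cH:2][n:11]1.CN(C)C(=O)[C:4](C)=[CH2:6]>>CN(C)C(=O)[C@:4]1(C)[C@@H:8]2[CH:7]=[N:11][C@@H:2]([N:1]=[N:9]2)[CH2:6]1`.

As drawn, from left to right, this step is a Diels-Alder reaction of an azine with an alkene.

Partner A is `[cH:7]1[cH:8][n:9][n:1][cH:2][n:11]1`, which bears N1, C2, C7, C8, N9 and N11, and partner B is `[CH2:6]=[C:4](C)C(=O)N(C)C`, which bears C4 and C6. Partner A is a six-membered ring in which C2 sits between N1 and N11, and C8 sits between C7 and N9. Partner B carries a methyl group and the dimethylamide group on C4, and C6 is its methylene end. Two bonds form: C8-C4 and C2-C6. In the product, C8 and C2 are bridged by C4 and C6 on one side, by N9 and N1 on another, and by C7 and N11 on the third.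

What barrier should a reader of these structures guess? The forecaster reasoned that the ring would be an electron-poor diene and would prefer an electron-rich partner. The forecaster thought that the dimethylamide group on C4 would withdraw electron density, and it reasoned that the pairing would be mismatched in polarity. The forecaster thought that making C4 quaternary would add to the cost. It expected a barrier above that of a matched pairing.

How should the two forming bonds compare? The forecaster mistook C2 for the most electrophilic carbon of the ring, which in this triazine is C7. It reasoned that C6 would be the open end of the alkene and would have the larger coefficient in the occupied orbital. The forecaster expected C2-C6 to be the shorter of the two forming bonds at the transition state. It reasoned that C8-C4 would lag behind because it would join two more encumbered atoms.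

Where on the path should the transition state sit? The forecaster thought that the cost to the diene would place it near the middle of the path. It concluded that the transition state would be central.

Now the calculation, and with it the height of the barrier. What follows is electronic energy at ωB97M-V/def2-TZVP on geometries from B3LYP-D3(BJ)/def2-SVP in the gas phase wherever nothing else is named, with each barrier counted from the complex of the two partners. Keeping the structures of the saddle point and of the minima on both sides as B3LYP-D3(BJ)/def2-SVP gave them, the barrier in electronic energy above the complex of the two partners in the gas phase is 26.8 kcal/mol at B3LYP-D3(BJ)/def2-SVP, 30.7 kcal/mol at B3LYP/6-31G(d), 22.5 kcal/mol at PBE0-D3(BJ)/def2-SVP, 31.3 kcal/mol at ωB97X-D/def2-TZVP and 28.3 kcal/mol at ωB97M-V/def2-TZVP. The blind forecast of 27.0 kcal/mol for the barrier in electronic energy above the complex of the two partners at ωB97M-V/def2-TZVP//B3LYP-D3(BJ)/def2-SVP in the gas phase lies 1.3 kcal/mol under the calculated value and counts as a hit. The far side of the saddle point comes in with a reaction energy in electronic energy between the minima at the two ends of the path at ωB97M-V/def2-TZVP//B3LYP-D3(BJ)/def2-SVP in the gas phase that comes to -10.5 kcal/mol.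

What does the saddle point look like? It carries a single imaginary frequency of 499i cm-1, and the path runs in one stage. In that mode, C8-C4 makes up 40% of the stretching of the two forming bonds in the imaginary mode, and C2-C6 makes up 60% of the stretching of the two forming bonds in the imaginary mode. The optimised structure has C8-C4 measuring 2.20 Å at the transition state. The forecast of 2.45 Å for C8-C4 is 0.25 Å longer than the calculated value. The second new link shows C2-C6 measuring 2.07 Å. The forecast of 2.15 Å for C2-C6 is 0.08 Å longer than the calculated value and counts as a hit. The finished bonds come to C8-C4 measuring 1.58 Å at the product end of the path and C2-C6 measuring 1.55 Å.

What has happened to the bonding around the ring by this point? The charges are IAO charges and the bond orders are of Wiberg's kind, in the IAO basis, at B3LYP-D3(BJ)/def2-SVP. The new links stand at a C8-C4 bond order of 0.36 at the transition state and a C2-C6 bond order of 0.44. The drawn product carries N9-N1 and C7-N11 as double bonds. In the saddle point the calculation has an N9-N1 bond order of 1.62 at the transition state and a C7-N11 bond order of 1.63. On the ring the path passes through a C8-N9 bond order of 1.25 and an N1-C2 bond order of 1.20. Beside them stand a C7-C8 bond order of 1.20 and a C2-N11 bond order of 1.23. The double bond of partner B shows a C4-C6 bond order of 1.44.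

Does charge pass between the partners? Of the two orbital pairings, the gap from the HOMO of partner A to the LUMO of partner B at B3LYP-D3(BJ)/def2-SVP, 6.2 eV, is larger than the gap from the HOMO of partner B to the LUMO of partner A at B3LYP-D3(BJ)/def2-SVP, 4.3 eV. At the saddle point, partner B has given up 0.07 e of charge at the transition state, and partner A has taken up 0.07 e of charge at the transition state.

How far along the path does the saddle point stand? C8-C4 has covered 40% of the way to its product bond order at the transition state, and C2-C6 has covered 46% of the way to its product bond order. On average the two forming bonds stand at 43% of their change in bond order. The blind forecast that the transition state would be central holds: this is a central transition state.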